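Start with what sits at the reacting atoms, as drawn: `O=[C:4]=[CH2:3].COC[C:1]#[CH:7]>>COC[C:1]1=[CH:7][C:4](=O)[CH2:3]1`. The step drawn here, read from left to right, is a [2+2] cycloaddition of a ketene with an alkyne to a cyclobutenone.

On the ketene, `O=[C:4]=[CH2:3]`, the two reacting carbons are the neighbours C3 and C4. C4 is the central carbon of the chain: it carries the oxygen through one double bond and C3 through another, and it has no hydrogen. C3 is the methylene end, with two hydrogens and nothing else on it. This partner has no substituent at all. On the alkyne, `COC[C:1]#[CH:7]`, the triple bond runs between C1 and C7. C7 is the terminal carbon and bears one hydrogen. C1 is the inner carbon and bears the side chain, a methylene group that carries a methoxy group. The ether oxygen stands one carbon away from C1 and is attached to neither alkyne carbon.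

Two bonds form, and each joins one partner to the other. C3-C1 forms, linking the methylene end of the ketene to the substituted alkyne carbon. C4-C7 forms, linking the carbon that bears the oxygen to the terminal alkyne carbon. In the same step, C3-C4 drops to a single bond, and C7-C1 drops from a triple to a double bond. The carbon-oxygen double bond on C4 stays as drawn.

The product, `COC[C:1]1=[CH:7][C:4](=O)[CH2:3]1`, has a new four-membered carbon ring. In that ring, C4 is a ketone carbon, C3 is a methylene group, C1 bears the side chain and C7 bears its hydrogen.

The geometries come from B3LYP-D3(BJ)/def2-SVP; the barriers, electronic energies in the gas phase, count from the separated molecules. This step's barrier is 22.1 kcal/mol at B3LYP-D3(BJ)/def2-SVP and 29.3 kcal/mol at ωB97M-V/def2-TZVP: it moves by +7.2 kcal/mol. Over 51 steps of the class, computed alike, that change has a median of +6.7 kcal/mol; its middle eight tenths run from +5.7 kcal/mol to +7.8 kcal/mol: this step lies inside that span. The barrier at B3LYP-D3(BJ)/def2-SVP with the class's median added came within 1.1 kcal/mol of the barrier at ωB97M-V/def2-TZVP in eight of ten or more of these steps: allow for as much on a next step of the class. For this step too the sum came within the allowance: 28.8 kcal/mol, 0.5 kcal/mol from its barrier at ωB97M-V/def2-TZVP; taken as it is, the barrier at B3LYP-D3(BJ)/def2-SVP misses that at ωB97M-V/def2-TZVP by 7.2 kcal/mol; this step is itself among the 51 steps counted.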